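Both reactions join the same aryl azide, `[N-]=[N+]=Nc1ccc(Cl)cc1`, to a terminal alkyne. The methyl member is drawn as `Clc1ccc([N:8]=[N+:7]=[N-:4])cc1.C[C:3]#[CH:1]>>C[c:3]1[n:8](-c2ccc(Cl)cc2)[n:7][n:4][cH:1]1`, and the methoxymethyl member as `Clc1ccc([N:8]=[N+:7]=[N-:4])cc1.COC[C:3]#[CH:1]>>COC[c:3]1[n:8](-c2ccc(Cl)cc2)[n:7][n:4][cH:1]1`. In each, N8 carries the aryl ring and N4 is the terminal nitrogen of the azide, while C1 is the terminal alkyne carbon and C3 the internal one. Two bonds form, N8-C3 and N4-C1, so a five-membered ring closes that holds N8, N7, N4, C1 and C3. The one change sits on C3, an atom that gains a bond: a methyl group in one member, a methoxymethyl group in the other. Both groups are attached to C3 through a saturated carbon, and in the methoxymethyl group the ether oxygen stands one carbon away from C3.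

From the structures one would expect neither group to conjugate with the triple bond, so any electronic effect on the alkyne should be mild. The forecaster reasoned that the ether oxygen would pull on the alkyne by induction. That pull should activate the alkyne slightly. A weak intramolecular contact of the ether oxygen in the transition state should add to this. The forecaster concluded that the methoxymethyl member would have the lower barrier by a small margin.

The level is ωB97M-V/def2-TZVP//B3LYP-D3(BJ)/def2-SVP in the gas phase, the energies are given in electronic energy and a barrier is counted from the separated molecules, unless something else is named. On the order of the two barriers, the blind forecast that the methoxymethyl member would have the lower barrier holds: the barrier in electronic energy above the separated molecules at ωB97M-V/def2-TZVP//B3LYP-D3(BJ)/def2-SVP in the gas phase for the methoxymethyl member, 17.4 kcal/mol, is lower than that for the methyl member, 20.2 kcal/mol. The blind forecast of 1.0 kcal/mol for the gap by which the methoxymethyl member would lie below the other, both barriers taken in electronic energy above the separated molecules at ωB97M-V/def2-TZVP//B3LYP-D3(BJ)/def2-SVP in the gas phase, came out 1.8 kcal/mol too small, which counts as a hit. From one member to the other, the barrier in electronic energy above the separated molecules at ωB97M-V/def2-TZVP//B3LYP-D3(BJ)/def2-SVP in the gas phase of the methoxymethyl member lies 2.8 kcal/mol below that of the methyl member.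

The transition state of each member comes next. By bond order is meant the Wiberg bond order in the IAO basis, at B3LYP-D3(BJ)/def2-SVP. The changed group stands on C3. The bond to look at next is N8-C3, and then N4-C1, at the terminal carbon. With both members side by side, the two members are about the same in the mean share of their change in bond order that the two forming bonds have made, the share of its change in bond order that N8-C3 has made, the share of its change in bond order that N4-C1 has made and the synchronicity, all at the transition state. As for the position on the path, the transition state is early in both members.

The step ends in `Cc1cnnn1-c1ccc(Cl)cc1` for the methyl member and in `COCc1cnnn1-c1ccc(Cl)cc1` for the methoxymethyl member. For these two products, the reaction energy in electronic energy between the separate, relaxed molecules of the two sides at ωB97M-V/def2-TZVP//B3LYP-D3(BJ)/def2-SVP in the gas phase for the methyl member, -70.3 kcal/mol, is higher than that for the methoxymethyl member, -73.7 kcal/mol. A second pair of barriers closes the comparison: the barrier in electronic energy above the separated molecules at B3LYP-D3(BJ)/def2-SVP in the gas phase for the methyl member, 14.3 kcal/mol, is higher than that for the methoxymethyl member, 10.0 kcal/mol.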